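Look at what sits on the reacting atoms in `O=[C:6]=[CH:3]F.C[CH:5]=[O:9]>>C[C@@H:5]1[C@@H:3](F)[C:6](=O)[O:9]1`. The first molecule is a ketene with a fluorine on its end carbon. C3 carries that fluorine and one hydrogen, and it is double-bonded to C6. C6 carries no hydrogen: its two double bonds go to C3 and to an unlabelled oxygen. The second molecule is acetaldehyde. Its carbonyl carbon C5 carries a methyl group and a hydrogen and is double-bonded to O9, which carries nothing further.

The step drawn here, read from left to right, is a [2+2] cycloaddition of a ketene with a carbonyl compound to a beta-lactone.

Two bonds form, one at each end of the pair of molecules. C3-C5 forms between the fluorine-bearing carbon of the ketene and the carbonyl carbon of the aldehyde. C6-O9 forms between the central carbon of the ketene and the aldehyde oxygen. C3-C6 drops to a single bond, and C5-O9 drops to a single bond. The unlabelled oxygen stays double-bonded to C6 on both sides of the arrow.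

The product has a new four-membered ring, running from C3 to C5 to O9 to C6 and back to C3. O9 is now the ring oxygen, and C6 is a ring carbonyl carbon. C3 bears the fluorine and a hydrogen, C5 bears the methyl group and a hydrogen, and the drawing fixes a configuration at each of these two carbons.

Geometries from B3LYP-D3(BJ)/def2-SVP; on them electronic energies in the gas phase, barriers from the separated molecules. The barrier of this step: 12.5 kcal/mol at M06-2X/def2-TZVP; 11.7 kcal/mol at ωB97M-V/def2-TZVP; the move, -0.8 kcal/mol. Its class, 357 steps computed alike, has a median of -0.9 kcal/mol for that change, with eight of ten from -1.3 kcal/mol to 0.0 kcal/mol: this step lies inside that span. Add the class's median to a barrier at M06-2X/def2-TZVP: in eight of ten or more of these steps the sum lay within 0.9 kcal/mol of the barrier at ωB97M-V/def2-TZVP; on a next step of the class allow for as much. For this step the sum is 11.6 kcal/mol and the barrier at ωB97M-V/def2-TZVP 11.7 kcal/mol: 0.1 kcal/mol apart, within the allowance.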